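In `[BH3-:6][NH3+:7].COC[C:5](c1ccc(C#N)cc1)=[O:9]>>[BH2:6][NH2:7].COC[C@H:5](c1ccc(C#N)cc1)[OH:9]`, the bonds to be made are H7-O9 and H6-C5, and the bonds to be broken are H7-N7 and B6-H6. The step drawn here, read from left to right, is a transfer of two hydrogens from an amine borane to a carbonyl group.

What are the two molecules? The amine borane is `[BH3-:6][NH3+:7]`, ammonia borane. Its boron B6 and its nitrogen N7 are joined by a single bond, with a formal negative charge on B6 and a formal positive charge on N7. B6 carries three hydrogens, one of them H6; N7 carries three hydrogens, one of them H7. The carbonyl compound is the ketone `COC[C:5](=[O:9])c1ccc(C#N)cc1`, which has no formal charges. Its carbonyl carbon C5 is double-bonded to O9 and carries two groups. One is a methoxymethyl group, attached through its methylene carbon. The other is a benzene ring with a cyano group at the ring position opposite the point where C5 is attached.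

Where does each hydrogen go? H6 passes from B6 to C5, and H7 passes from N7 to O9. Each atom of the carbonyl group receives one hydrogen, and each of the two central atoms of the amine borane gives up one.

What becomes of the carbonyl group? C5-O9 drops to a single bond.

What is new in the products? The alcohol `COC[C@@H:5]([OH:9])c1ccc(C#N)cc1` has the new H6-C5 and H7-O9 bonds: C5 now bears the former H6 and a hydroxyl group, and it is drawn with one configuration. In `[BH2:6][NH2:7]`, B6 and N7 each bear two hydrogens, and neither carries a formal charge as drawn.

Gas phase, electronic energies, barriers from the complex of the two partners; the geometries come from B3LYP-D3(BJ)/def2-SVP. From the separated molecules this step's barrier at B3LYP/def2-SVP reads 4.7 kcal/mol; they first bind to a complex 9.1 kcal/mol below them, and from that complex the barriers here are counted. Keep basis-set superposition in mind: with a double-zeta basis, partners that sit close use each other's basis functions, so the complex and the saddle point both come out a few kcal/mol too low relative to the separated molecules.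

The barrier of this step: 13.8 kcal/mol at B3LYP/def2-SVP; 11.4 kcal/mol at B3LYP-D3(BJ)/def2-SVP; the move, -2.4 kcal/mol. Among the 155 steps of its class computed alike the median move is -1.3 kcal/mol; between -2.3 kcal/mol and -0.7 kcal/mol lie eight of ten: this step lies under the lower end of that span. In eight of ten or more of these steps the class's median, added to the barrier at B3LYP/def2-SVP, gave the barrier at B3LYP-D3(BJ)/def2-SVP to within 1.0 kcal/mol: on a next step of the class computed alike allow for that much. On this step itself 13.8 kcal/mol with the median added gives 12.5 kcal/mol, 1.1 kcal/mol from the 11.4 kcal/mol at B3LYP-D3(BJ)/def2-SVP: outside that allowance; without the median added the miss is 2.4 kcal/mol; this step is itself among the 155 steps counted.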